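Start with the drawing, `CO[C:3]([CH:9]=[CH2:2])=[CH2:7].N#Cc1cccc([CH:1]=[O:4])c1>>CO[C:3]1=[CH:9][CH2:2][C@H:1](c2cccc(C#N)c2)[O:4][CH2:7]1`, and read off what sits where. The diene `[CH2:2]=[CH:9][C:3](=[CH2:7])OC` carries a methoxy group on C3. The aldehyde `N#Cc1cccc([CH:1]=[O:4])c1` carries a cyano group on its ring, and that ring stands on C1. The partner in the second member is `[CH2:2]=[CH:9][C:3](=[CH2:7])Br`, with bromine on C3 in place of the methoxy group, and the aldehyde stays as it is. Which bonds must form? C2-C1 and C7-O4, and a six-membered ring closes. Where does the changed group stand, then? It sits next to a reacting atom: C3 forms no new bond of its own and is bonded to C7, one of the two diene ends.

What would you guess from the structures alone? The forecaster reasoned that the cyano group would make the carbonyl a good acceptor for electrons from the diene. It thought a methoxy group would push electrons into the diene and speed the cycloaddition. It thought bromine would withdraw by induction and give back only weakly. Then the forecaster reasoned that positive character would gather at C9 and C7 and spare C3. That should trim the methoxy advantage and should leave some of it. The forecaster concluded that the methoxy member would have the lower barrier, and it expected a gap smaller than a well-placed donor would give.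

The level is ωB97M-V/def2-TZVP//B3LYP-D3(BJ)/def2-SVP in the gas phase, the energies are given in electronic energy and a barrier is counted from the separated molecules, unless something else is named. Each member's transition state is the exo one; the endo paths are not compared here. On the order of the two barriers, the blind forecast that the methoxy member would have the lower barrier does not hold: the barrier in electronic energy above the separated molecules at ωB97M-V/def2-TZVP//B3LYP-D3(BJ)/def2-SVP in the gas phase for the bromo member, 27.3 kcal/mol, is lower than that for the methoxy member, 30.7 kcal/mol. The blind forecast of 2.5 kcal/mol for the gap by which the methoxy member would lie below the other, both barriers taken in electronic energy above the separated molecules at ωB97M-V/def2-TZVP//B3LYP-D3(BJ)/def2-SVP in the gas phase, came out 5.9 kcal/mol too large. In the calculation, the barrier in electronic energy above the separated molecules at ωB97M-V/def2-TZVP//B3LYP-D3(BJ)/def2-SVP in the gas phase of the methoxy member lies 3.4 kcal/mol above that of the bromo member. A second pair of barriers comes from the geometry step: the barrier in electronic energy above the separated molecules at B3LYP-D3(BJ)/def2-SVP in the gas phase for the methoxy member, 24.8 kcal/mol, is higher than that for the bromo member, 21.9 kcal/mol.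

Now you look at the two transition states. Which bond do you ask about with the group next to C7? Take C7-O4. Bond orders are Wiberg bond orders in the IAO basis, at B3LYP-D3(BJ)/def2-SVP. The methoxy member shows 2.07 Å for C2-C1 and 1.95 Å for C7-O4 at the transition state of the methoxy member, and the bromo member shows 2.13 Å for C2-C1 and 1.94 Å for C7-O4 at the transition state of the bromo member. The two members are about the same in the C7-O4 distance, the mean share of their change in bond order that the two forming bonds have made and the synchronicity, all at the transition state. Inside each member, how do the two new bonds stand against each other? C2-C1 and C7-O4 are about equally far along at the transition state of the methoxy member, and C7-O4 and C2-C1 are about equally far along at the transition state of the bromo member. Along the path, the transition state is central in both members.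

Where does the step end? The reaction energy in electronic energy between the separate, relaxed molecules of the two sides at ωB97M-V/def2-TZVP//B3LYP-D3(BJ)/def2-SVP in the gas phase for the methoxy member, -25.3 kcal/mol, is higher than that for the bromo member, -26.4 kcal/mol.

Then comes the bond at the other end of the diene, C2-C1, the one bond that remains to be looked at. C2-C1 at the transition state of the bromo member, 2.13 Å, is longer than that bond at the transition state of the methoxy member, 2.07 Å. Does the barrier go along with the C2-C1 distance at the transition state? In this pair the lower barrier in electronic energy above the separated molecules at ωB97M-V/def2-TZVP//B3LYP-D3(BJ)/def2-SVP in the gas phase goes with the longer C2-C1 distance at the transition state.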